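Which bonds have to be made and broken in `CC[C:2](CCC#N)([CH2:1]C)[S@@:7](C)=[O:4]>>CC/[C:2](CCC#N)=[CH:1]/C.C[S:7][OH:4]`? Read the labels with me. H1 is bonded to C1 on the left and to O4 on the right, so H1-O4 forms and H1-C1 breaks. What happens to the sulfur? C2-S7 breaks, O4-S7 drops to a single bond, and S7 leaves the carbon chain, taking its methyl group and O4 with it. What is left behind on the carbon side? C1-C2 rises to a double bond. C1 keeps its methyl group, and C2 keeps its ethyl group and the chain that ends in the cyano group. You can read all of that off the drawing, with no calculation at all.

The step drawn here, read from left to right, is a sulfoxide syn elimination.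

What do you need before you can talk about a barrier? You need a geometry. The saddle point and the minima on both sides were optimised at B3LYP-D3(BJ)/def2-SVP, and every other level here is a single point on those geometries. The setting, unless another is named: electronic energy, B3LYP-D3(BJ)/def2-SVP, the gas phase, with a barrier measured from the reactant at its lowest located minimum.

Two questions now stand open for you. What does each of the other levels do to the barrier, and how high is the barrier at each of them?

Take the shifts first, one level at a time. What does the first single point do? Set against B3LYP-D3(BJ)/def2-SVP, B3LYP/6-31G(d)//B3LYP-D3(BJ)/def2-SVP raises the barrier, counted from the reactant at its lowest located minimum, by 2.5 kcal/mol; both barriers are in electronic energy in the gas phase. And what does the dispersion term do on its own? At B3LYP-D3(BJ)/def2-SVP, in electronic energy, the D3(BJ) dispersion term moves the barrier, counted from the reactant at its lowest located minimum, by 0.9 kcal/mol: the two values count as about the same.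

Now you have one basis set and three functionals, taken one after another. Set against B3LYP-D3(BJ)/def2-SVP, M06-2X/def2-TZVP//B3LYP-D3(BJ)/def2-SVP raises the barrier, counted from the reactant at its lowest located minimum, by 11.6 kcal/mol; both barriers are in electronic energy in the gas phase. Next, set against B3LYP-D3(BJ)/def2-SVP, ωB97M-V/def2-TZVP//B3LYP-D3(BJ)/def2-SVP raises the barrier, counted from the reactant at its lowest located minimum, by 12.7 kcal/mol; both barriers are in electronic energy in the gas phase. And for the third, set against B3LYP-D3(BJ)/def2-SVP, ωB97X-D/def2-TZVP//B3LYP-D3(BJ)/def2-SVP raises the barrier, counted from the reactant at its lowest located minimum, by 12.1 kcal/mol; both barriers are in electronic energy in the gas phase.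

With the shifts in hand, you can ask for the barriers themselves, in the same order of levels. How high is the saddle point at each one? With the saddle point and the minima on both sides kept as optimised at B3LYP-D3(BJ)/def2-SVP, the barrier in electronic energy above the reactant at its lowest located minimum in the gas phase comes to 21.9 kcal/mol at B3LYP-D3(BJ)/def2-SVP, 24.4 kcal/mol at B3LYP/6-31G(d), 21.0 kcal/mol at B3LYP/def2-SVP, 33.5 kcal/mol at M06-2X/def2-TZVP, 34.6 kcal/mol at ωB97M-V/def2-TZVP and 34.0 kcal/mol at ωB97X-D/def2-TZVP.

Now turn to the two ends of the step. What separates `CCC(CC)(CCC#N)[S@@](C)=O` from the pair `C/C=C(/CC)CCC#N` and `CSO`? Keep the same order of levels in your head as you go. The calculation gives a reaction energy that comes to 10.5 kcal/mol in electronic energy between the separate, relaxed molecules of the two sides at B3LYP-D3(BJ)/def2-SVP in the gas phase. Next comes a reaction energy that comes to 2.9 kcal/mol in electronic energy between the separate, relaxed molecules of the two sides at B3LYP/6-31G(d)//B3LYP-D3(BJ)/def2-SVP in the gas phase. After that you have a reaction energy that comes to 0.0 kcal/mol in electronic energy between the separate, relaxed molecules of the two sides at B3LYP/def2-SVP//B3LYP-D3(BJ)/def2-SVP in the gas phase. The first of the three functionals on the shared basis set gives a reaction energy that comes to 14.3 kcal/mol in electronic energy between the separate, relaxed molecules of the two sides at M06-2X/def2-TZVP//B3LYP-D3(BJ)/def2-SVP in the gas phase. The second gives a reaction energy that comes to 15.9 kcal/mol in electronic energy between the separate, relaxed molecules of the two sides at ωB97M-V/def2-TZVP//B3LYP-D3(BJ)/def2-SVP in the gas phase. The third gives a reaction energy that comes to 15.9 kcal/mol in electronic energy between the separate, relaxed molecules of the two sides at ωB97X-D/def2-TZVP//B3LYP-D3(BJ)/def2-SVP in the gas phase.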